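What is actually on the page? The step as drawn is `C1CC1[C:6]([CH:1]=[CH2:9])=[CH2:8].FC[CH:4]=[O:2]>>FC[C@H:4]1[CH2:9][CH:1]=[C:6](C2CC2)[CH2:8][O:2]1`. A cyclopropyl group sits on C6, an inner carbon of the diene, and the two methylene ends of that diene are C8 and C9. On the other molecule the aldehyde carbon C4 carries a fluoromethyl group, and its oxygen is O2.

What has to change? Two bonds form, C9-C4 and C8-O2. C1-C6 rises to a double bond, while C9-C1, C6-C8 and C4-O2 each drop to a single bond. The product is a six-membered ring that contains O2, with the fluoromethyl group on C4 and the cyclopropyl group on C6. As drawn, from left to right, this step is a hetero-Diels-Alder reaction of a diene with a heterodienophile. The saddle point in question is the endo one.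

What could be said before any calculation? The forecaster reasoned that a barrier had to be paid because the diene had to take up the right conformation and two pi bonds were disrupted. It thought the fluoromethyl group should make C4 more electrophilic and so lower the barrier. It reasoned that the cyclopropyl group would act as a donor and make the diene more reactive. The forecaster reasoned that the step should release energy because two pi bonds would give way to two sigma bonds and one of these would be a strong carbon-oxygen bond. It expected less release than in an all-carbon cycloaddition because a carbonyl pi bond would be sacrificed.

How high is the climb, and on what terms? Fixing the terms first, unless something else is named, barriers are counted from the separated molecules and given in electronic energy, in the gas phase, at ωB97M-V/def2-TZVP//B3LYP-D3(BJ)/def2-SVP. The calculation finds a 22.8 kcal/mol barrier above the separated molecules, in electronic energy at ωB97M-V/def2-TZVP//B3LYP-D3(BJ)/def2-SVP in the gas phase. The blind forecast of 22.0 kcal/mol for the barrier in electronic energy above the separated molecules at ωB97M-V/def2-TZVP//B3LYP-D3(BJ)/def2-SVP in the gas phase proved 0.8 kcal/mol too low, which counts as a hit.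

A sceptic then asks where the count starts. A second starting point yields a 24.1 kcal/mol barrier above the complex of the two partners, in electronic energy at ωB97M-V/def2-TZVP//B3LYP-D3(BJ)/def2-SVP in the gas phase. How far apart do the two zeros lie? Counted from the complex of the two partners the barrier in electronic energy at B3LYP-D3(BJ)/def2-SVP in the gas phase is 4.1 kcal/mol higher than counted from the separated molecules. Keep basis-set superposition in mind: with a double-zeta basis, partners that sit close use each other's basis functions, so the complex and the saddle point both come out a few kcal/mol too low relative to the separated molecules.

Does the figure depend on the method, with the geometries left alone? On the geometries optimised at B3LYP-D3(BJ)/def2-SVP, the saddle point's and those of the minima on both sides, the barrier in electronic energy above the separated molecules in the gas phase comes to 16.1 kcal/mol at B3LYP-D3(BJ)/def2-SVP, 15.5 kcal/mol at B3LYP-D3(BJ)/6-31G(d), 22.6 kcal/mol at ωB97X-D/6-311+G(d,p), 20.0 kcal/mol at ωB97X-D/def2-SVP and 22.8 kcal/mol at ωB97M-V/def2-TZVP. What does each departure amount to, taken singly? From B3LYP-D3(BJ)/def2-SVP to B3LYP-D3(BJ)/6-31G(d)//B3LYP-D3(BJ)/def2-SVP the barrier, counted from the separated molecules, moves by 0.6 kcal/mol: the two values count as about the same; both barriers are in electronic energy in the gas phase. Next, from B3LYP-D3(BJ)/def2-SVP to ωB97X-D/def2-SVP//B3LYP-D3(BJ)/def2-SVP the barrier, counted from the separated molecules, rises by 3.9 kcal/mol; both barriers are in electronic energy in the gas phase. Then, from B3LYP-D3(BJ)/def2-SVP to ωB97X-D/6-311+G(d,p)//B3LYP-D3(BJ)/def2-SVP the barrier, counted from the separated molecules, rises by 6.5 kcal/mol; both barriers are in electronic energy in the gas phase.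

Where does the step lead? That question too has more than one answer. The calculation arrives at a reaction energy of -23.8 kcal/mol between the minima at the two ends of the path, in electronic energy at B3LYP-D3(BJ)/def2-SVP in the gas phase. It also reaches a reaction energy of -25.3 kcal/mol between the minima at the two ends of the path, in electronic energy at ωB97M-V/def2-TZVP//B3LYP-D3(BJ)/def2-SVP in the gas phase. The two sides show a reaction energy of -30.6 kcal/mol between the separate, relaxed molecules of the two sides, in electronic energy at ωB97M-V/def2-TZVP//B3LYP-D3(BJ)/def2-SVP in the gas phase. The blind forecast of -26.0 kcal/mol for the reaction energy in electronic energy between the separate, relaxed molecules of the two sides at ωB97M-V/def2-TZVP//B3LYP-D3(BJ)/def2-SVP in the gas phase proved 4.6 kcal/mol too high.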